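`C[C@:8]1(c2cc(F)cc(F)c2)[CH:5]=[CH:4][O:1]1`

I start with the ring as drawn. C8 carries a methyl group and a phenyl ring with two fluorines, and it is also bonded to O1 and C5. C5 and C4 share the double bond, and each of them carries one hydrogen. O1 links C4 back to C8. The ring has four atoms.

I write the step down: `C[C@:8]1(c2cc(F)cc(F)c2)[CH:5]=[CH:4][O:1]1>>C/[C:8](c1cc(F)cc(F)c1)=[CH:5]/[CH:4]=[O:1]`.

The step drawn here, read from left to right, is a four-electron ring opening of a 2H-oxete.

Now I read the bonds off the two sides. O1-C8 breaks. O1-C4 rises to a double bond. C5-C8 rises to a double bond. C4-C5 drops to a single bond.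

That gives me one saddle point, and I have to put a number on it. How high is it? Which kind of energy am I quoting? How far does the number move when the kind of energy changes, and how far when the level changes?

I fix my terms: what follows is electronic energy at ωB97M-V/def2-TZVP on geometries from B3LYP-D3(BJ)/def2-SVP in the gas phase wherever nothing else is named, with each barrier counted from the reactant at its lowest located minimum.

The ring opening has a barrier of 26.9 kcal/mol in electronic energy above the reactant at its lowest located minimum at ωB97M-V/def2-TZVP//B3LYP-D3(BJ)/def2-SVP in the gas phase. That is my bare number, and I build on it one term at a time.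

Zero-point energy comes in, and the step now has a barrier of 25.0 kcal/mol in electronic energy with zero-point energy above the reactant at its lowest located minimum at ωB97M-V/def2-TZVP//B3LYP-D3(BJ)/def2-SVP in the gas phase.

The enthalpy of activation is the difference in enthalpy between the saddle point and the reactant. For this ring opening I write a barrier of 25.1 kcal/mol in enthalpy above the reactant at its lowest located minimum at ωB97M-V/def2-TZVP//B3LYP-D3(BJ)/def2-SVP in the gas phase.

The harmonic treatment yields a barrier of 25.0 kcal/mol in free energy (harmonic, 1 atm) above the reactant at its lowest located minimum at ωB97M-V/def2-TZVP//B3LYP-D3(BJ)/def2-SVP in the gas phase.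

I change the treatment of the low modes, and the calculation arrives at a barrier of 24.9 kcal/mol in free energy (low modes after Grimme, 1 atm) above the reactant at its lowest located minimum at ωB97M-V/def2-TZVP//B3LYP-D3(BJ)/def2-SVP in the gas phase.

Then the standard state. The harmonic treatment now yields a barrier of 25.0 kcal/mol in free energy (harmonic, 1 M) above the reactant at its lowest located minimum at ωB97M-V/def2-TZVP//B3LYP-D3(BJ)/def2-SVP in the gas phase. With the Grimme treatment I note a barrier of 24.9 kcal/mol in free energy (low modes after Grimme, 1 M) above the reactant at its lowest located minimum at ωB97M-V/def2-TZVP//B3LYP-D3(BJ)/def2-SVP in the gas phase.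

I walk part of the same road at the level of the geometries. Going from electronic energy to enthalpy at B3LYP-D3(BJ)/def2-SVP in the gas phase lowers the barrier, counted from the reactant at its lowest located minimum, by 1.7 kcal/mol. Then, going from electronic energy to free energy (low modes after Grimme, 1 atm) at B3LYP-D3(BJ)/def2-SVP in the gas phase lowers the barrier, counted from the reactant at its lowest located minimum, by 2.0 kcal/mol.

Now I hold the geometries still and change only the level. The barrier in electronic energy above the reactant at its lowest located minimum in the gas phase, always with the saddle point and the minima on both sides as optimised at B3LYP-D3(BJ)/def2-SVP, comes to 22.3 kcal/mol at B3LYP-D3(BJ)/def2-SVP, 22.1 kcal/mol at B3LYP/6-31G(d), 29.6 kcal/mol at M06-2X/6-311+G(d,p), 26.2 kcal/mol at ωB97X-D/6-311+G(d,p) and 26.9 kcal/mol at ωB97M-V/def2-TZVP.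

I take the three other levels one by one. Set against B3LYP-D3(BJ)/def2-SVP, B3LYP/6-31G(d)//B3LYP-D3(BJ)/def2-SVP moves the barrier, counted from the reactant at its lowest located minimum, by 0.2 kcal/mol, which counts as about the same, both in electronic energy in the gas phase. Next, set against B3LYP-D3(BJ)/def2-SVP, M06-2X/6-311+G(d,p)//B3LYP-D3(BJ)/def2-SVP raises the barrier, counted from the reactant at its lowest located minimum, by 7.3 kcal/mol, both in electronic energy in the gas phase. And for the third, set against B3LYP-D3(BJ)/def2-SVP, ωB97X-D/6-311+G(d,p)//B3LYP-D3(BJ)/def2-SVP raises the barrier, counted from the reactant at its lowest located minimum, by 3.9 kcal/mol, both in electronic energy in the gas phase.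

Where does the step lead? The ring is open, and the structure is `C/C(=C/C=O)c1cc(F)cc(F)c1`.

The path has a reaction energy in electronic energy between the minima at the two ends of the path at B3LYP-D3(BJ)/def2-SVP in the gas phase that comes to -25.5 kcal/mol.

The step shows a reaction energy in electronic energy between the minima at the two ends of the path at ωB97M-V/def2-TZVP//B3LYP-D3(BJ)/def2-SVP in the gas phase that comes to -20.4 kcal/mol.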